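A: The step is `c1c(c(N2C(CS/C2=C(/C#N)[C:7](=O)[O-:6])=O)ccc1)F.CNC([CH2:3][Cl:8])=O>>C(/[C:7]([O:6][CH2:3]C(=O)NC)=O)(=C1\N(C(=O)CS1)c1ccccc1F)C#N.[Cl-:8]`. In the chloroacetamide, C3 is a methylene carbon that carries Cl8 and an amide carbonyl group. In the substrate, O6 is the charged oxygen of a carboxylate group on C7, and C7 is bonded to an alkene carbon that also bears a cyano group.

B: And the other alkene carbon?

A: It belongs to a five-membered ring with one sulfur and one nitrogen, and a fluorophenyl group stands on that nitrogen.

B: Which bonds change?

A: O6-C3 forms and C3-Cl8 breaks, so chlorine leaves as chloride. As drawn, the step is a substitution of halide by a carboxylate.

B: What would one expect from the structures alone?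

A: The forecaster reasoned that the carboxylate would be a weak nucleophile because its charge would be shared over two oxygens. It thought the alkene with its cyano group would make the anion less basic. The forecaster expected the amide carbonyl to lower the energy of the transition state by overlap with the breaking bond.

B: How would that become a barrier?

A: The forecaster expected the saddle point to lie close to the separated partners on the electronic surface. It reasoned that free energy would add an entropic penalty for joining two species into one.

B: And the shape of the saddle point?

A: The forecaster pictured a fairly central transition state. It reasoned that the larger radius of chlorine would lengthen the breaking bond.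

B: What does the optimised structure have?

A: The calculation gives O6-C3-Cl8 at 173° at the transition state, with lengths of 1.87 Å for O6-C3 and 2.40 Å for C3-Cl8 at the transition state.

B: Measured against what?

A: The molecules on the two sides have C3-Cl8 of length 1.79 Å at the path's start and O6-C3 at 1.43 Å at the product end. The blind guess of 1.95 Å for O6-C3 at the saddle came out 0.08 Å too long. For the breaking bond, the forecast of 2.20 Å for C3-Cl8 ended up 0.20 Å too short.

B: How far has each bond changed at the saddle point?

A: Bond orders (Wiberg) and charges come from GFN2-xTB. The computed structure shows an O6-C3 bond order of 0.45 in the transition state and a C3-Cl8 bond order of 0.37. Beside them stands a C7-O6 bond order of 1.38.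

B: Which partner gives electrons?

A: The substrate has given up charge at the saddle point, and the chloroacetamide has taken up charge at the transition state.

B: How high is the barrier?

A: Barriers start from the isolated molecules, in gas-phase free energy (1 atm, 298 K, Grimme's treatment of low modes), where nothing else is named. The energies and coordinates were taken from a neural network potential named OrbMol v2. The climb comes out as a 21.5 kcal/mol barrier. The blind guess of 16.0 kcal/mol for the barrier proved 5.5 kcal/mol too low. One starting conformer lies behind the barrier.

B: Where does the step finish?

A: The calculation closes the step with a 13.8 kcal/mol reaction energy between the separate, relaxed molecules of the two sides. The potential was trained to match ωB97M-V/def2-TZVPD. The uphill reaction energy belongs to the gas phase, where nothing solvates the small halide ion; in a polar solvent such an alkylation as a rule runs downhill.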